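`O/[CH:8]=[CH:5]\[CH3:7].N[C:4]1=[CH:3]C1`

An amino group on C4, a hydroxyl group on C8 and a methyl carbon, C7, on C5: that is what sits at the reacting atoms in `O/[CH:8]=[CH:5]\[CH3:7].N[C:4]1=[CH:3]C1>>N[CH:4]1C[CH:3]1[CH:8](O)[CH:5]=[CH2:7]`. The steps of one class all share one pattern of changing bonds between the same elements; in this step a carbon-carbon bond forms, a carbon-hydrogen bond forms, a carbon-hydrogen bond breaks, a carbon-carbon single bond becomes a double bond and two carbon-carbon double bonds become single bonds; the members are steps that start from two molecules, taken from a public data set and computed anew. Membership goes by the changing bonds and by which of them share an atom, not by what else the molecules bear; the largest member has 10 non-hydrogen atoms. Quick note to self on the two molecules. The enol `[CH3:7]/[CH:5]=[CH:8]\O` has C8 double-bonded to C5; C8 and C5 each carry one hydrogen, and H7 is one of the three hydrogens on C7. The cyclopropene `N[C:4]1=[CH:3]C1` has its double bond between C4 and C3, one hydrogen on C3, and an unlabelled methylene carbon joined to both. H7 moves from C7 to C4: the C7-H7 bond breaks and the C4-H7 bond forms. C3 and C8 join through the new bond C3-C8. C7-C5 rises to a double bond, while C8-C5 and C4-C3 each drop to a single bond. At the saddle point the reacting atoms C3, C4, H7, C7, C5 and C8 form a ring of six atoms. In the product `[CH2:7]=[CH:5][CH:8](O)[CH:3]1C[CH:4]1N` the three-membered ring is saturated: C4 bears the amino group and the former H7, C3 bears the new side chain through C8, and C8 bears the hydroxyl group and a vinyl group made of C5 and C7. The geometries come from B3LYP-D3(BJ)/def2-SVP; the barriers, electronic energies in the gas phase, count from the separated molecules. +6.1 kcal/mol: by so much this step's barrier moves from B3LYP-D3(BJ)/def2-SVP, 26.0 kcal/mol, to ωB97M-V/def2-TZVP, 32.1 kcal/mol. The class's own record, 41 steps computed alike: a median move of +8.4 kcal/mol, eight of ten from +7.5 kcal/mol to +10.1 kcal/mol: this step lies under the lower end of that span. What carries over to a next step computed alike is the barrier at B3LYP-D3(BJ)/def2-SVP plus the class's median, with an allowance of 1.7 kcal/mol, as an estimate of the barrier at ωB97M-V/def2-TZVP: eight of ten or more of the counted steps lay inside. This step's own barriers, 26.0 kcal/mol at B3LYP-D3(BJ)/def2-SVP and 32.1 kcal/mol at ωB97M-V/def2-TZVP, differ by 6.1 kcal/mol; with the median added the sum reads 34.4 kcal/mol and misses by 2.3 kcal/mol: outside the allowance. The 41 steps counted include this step.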